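The bonds to be made and broken, read by their atom labels, are the way into this step: `Cc1ccc([C:6]#[N+:2][N-:5]/[CH:9]=[CH:8]/C)cc1>>Cc1ccc([C:6]2=[N:2][N:5]=[CH:9][C@H:8]2C)cc1`.

As drawn, from left to right, this step is a 1,5-electrocyclisation of an N-vinyl nitrile imine.

C6-C8 is the one bond to be made, a new sigma bond between the carbon that carries the para-tolyl group and the alkene carbon that carries the methyl group. No pair of atoms bonded on the left comes apart on the right, but the drawn bond orders change elsewhere: C6-N2 is triple in the reactant and double in the product, C9-C8 drops to a single bond, and N5-C9 rises to a double bond.

The reactant is an open chain with two formal charges, plus on N2 and minus on N5. N5 carries a propenyl group through C9, and the alkene is drawn trans, with N5 and the methyl group on opposite sides. C9 and C8 each bear one hydrogen, while C6 bears none.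

The product is a neutral ring of five atoms, with two neighbouring nitrogens and two carbon-nitrogen double bonds. In it, C8 has four different partners, namely C6, C9, the methyl group and its hydrogen, and it is drawn as a stereocentre of one definite configuration.

Electronic energies in the gas phase are used throughout; the geometries come from B3LYP-D3(BJ)/def2-SVP and stay the same at both levels; reaction energies are differences between the reactant and the product, each at its lowest located minimum.

For this step the calculation gives a reaction energy of -36.4 kcal/mol at B3LYP-D3(BJ)/def2-SVP and of -49.1 kcal/mol at ωB97M-V/def2-TZVP: a shift of -12.7 kcal/mol.

Over 153 counted steps of this class, the shift has a median of -11.4 kcal/mol, eight of ten from -12.7 kcal/mol to -10.4 kcal/mol; among those counted, this step lies at the lower end of that span.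

For a further step in this class, take 11.4 kcal/mol off the value at B3LYP-D3(BJ)/def2-SVP, and the result estimates that step's reaction energy at ωB97M-V/def2-TZVP; 1.3 kcal/mol is the margin, as far as that span reaches from the median; such a margin covers the move from one level to the other and says nothing of the error left at the second.

Worked on this step, -36.4 kcal/mol less 11.4 kcal/mol makes -47.8 kcal/mol; the value computed at ωB97M-V/def2-TZVP is -49.1 kcal/mol; the two values lie 1.3 kcal/mol apart, inside the margin; without the median shift the two values lie 12.7 kcal/mol apart.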